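Bonds to make in `Br[C:4]([CH:3]=[CH2:7])=[CH2:6].CSC1=CC(=O)[CH:9]=[CH:5]C1=O>>CSC1=CC(=O)[C@H:9]2[CH2:7][CH:3]=[C:4](Br)[CH2:6][C@H:5]2C1=O`: C7-C9 forms and C6-C5 forms. The old pi pattern has to shift as well. C7-C3 drops to a single bond, C4-C6 drops to a single bond, C9-C5 drops to a single bond, and C3-C4 rises to a double bond. As drawn, from left to right, this step is a Diels-Alder reaction. At the transition state the reacting atoms form a ring of six atoms, and the shape is exo.

Two things to pin down. How high is the climb to this saddle point? And what becomes of that one number as I change the kind of energy I quote?

Convention first: what follows is electronic energy at ωB97M-V/def2-TZVP on geometries from B3LYP-D3(BJ)/def2-SVP in the gas phase, with each barrier counted from the separated molecules, wherever nothing else is named. On that footing the step has a 15.9 kcal/mol barrier at ωB97M-V/def2-TZVP//B3LYP-D3(BJ)/def2-SVP in the gas phase, in electronic energy, above the separated molecules.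

Now the terms, one at a time. Zero-point energy is the vibrational energy that a molecule keeps even in its lowest state. With it included, the step has a 17.4 kcal/mol barrier at ωB97M-V/def2-TZVP//B3LYP-D3(BJ)/def2-SVP in the gas phase, in electronic energy with zero-point energy, above the separated molecules. Checked against the bare electronic value, the barrier, counted from the separated molecules, rises by 1.5 kcal/mol when electronic energy with zero-point energy takes the place of electronic energy at B3LYP-D3(BJ)/def2-SVP in the gas phase.

Enthalpy is next, and the calculation puts the step at a 16.8 kcal/mol barrier at ωB97M-V/def2-TZVP//B3LYP-D3(BJ)/def2-SVP in the gas phase, in enthalpy, above the separated molecules. For this term, the barrier, counted from the separated molecules, moves by 0.9 kcal/mol when enthalpy takes the place of electronic energy at B3LYP-D3(BJ)/def2-SVP in the gas phase: the two values count as about the same.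

Then free energy, where the step has a 30.7 kcal/mol barrier at ωB97M-V/def2-TZVP//B3LYP-D3(BJ)/def2-SVP in the gas phase, in free energy (harmonic, 1 atm), above the separated molecules. Same comparison again: the barrier, counted from the separated molecules, rises by 14.8 kcal/mol when free energy (harmonic, 1 atm) takes the place of electronic energy at B3LYP-D3(BJ)/def2-SVP in the gas phase.

The treatment of the low modes comes after that, and the Grimme version carries a 31.7 kcal/mol barrier at ωB97M-V/def2-TZVP//B3LYP-D3(BJ)/def2-SVP in the gas phase, in free energy (low modes after Grimme, 1 atm), above the separated molecules.

Last of the conventions is the standard state. The harmonic treatment there carries a 28.8 kcal/mol barrier at ωB97M-V/def2-TZVP//B3LYP-D3(BJ)/def2-SVP in the gas phase, in free energy (harmonic, 1 M), above the separated molecules. The Grimme treatment there carries a 29.8 kcal/mol barrier at ωB97M-V/def2-TZVP//B3LYP-D3(BJ)/def2-SVP in the gas phase, in free energy (low modes after Grimme, 1 M), above the separated molecules.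

Where does the step lead? The path ends with a -41.7 kcal/mol reaction energy at ωB97M-V/def2-TZVP//B3LYP-D3(BJ)/def2-SVP in the gas phase, in electronic energy, between the minima at the two ends of the path. The geometry level assigns a -38.8 kcal/mol reaction energy at B3LYP-D3(BJ)/def2-SVP in the gas phase, in electronic energy, between the minima at the two ends of the path.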